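`COC(=O)[N:4]=[N+:5]=[N-:7].CC(C)/[CH:6]=[CH:2]/C`

The azide carries its ester group on N4, the nitrogen at one end of the chain N4, N5, N7. The drawing puts a positive charge on N5 and a negative charge on the terminal N7. In the alkene, C6 bears an isopropyl group and C2 a methyl group, and each of these two carbons also bears one hydrogen. The step as drawn is `COC(=O)[N:4]=[N+:5]=[N-:7].CC(C)/[CH:6]=[CH:2]/C>>COC(=O)[N:4]1[N:5]=[N:7][C@@H:6](C(C)C)[C@@H:2]1C`. The step drawn here, read from left to right, is a 1,3-dipolar cycloaddition of an azide to an alkene. In the drawn product, N4 is joined to C2, the carbon with the methyl group, and N7 is joined to C6, the carbon with the isopropyl group, so two bonds form: N4-C2 and N7-C6. The C2-C6 double bond drops to a single bond, and N4-N5 drops to a single bond. N4, N5, N7, C6 and C2 make up a drawn ring of five atoms, and the ester group stays on N4.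

At the saddle point the reacting atoms form a ring of five atoms. This saddle point and the minima on both sides were optimised at B3LYP-D3(BJ)/def2-SVP, and every other level named below is a single point on those geometries. How high is the barrier for this step, what is the reaction energy, and how far do these numbers differ from one level to the next? The level is B3LYP-D3(BJ)/def2-SVP in the gas phase, the energies are given in electronic energy and a barrier is counted from the separated molecules, unless something else is named. For the geometry's own level, the calculation gives a 13.6 kcal/mol barrier at B3LYP-D3(BJ)/def2-SVP in the gas phase, in electronic energy, above the separated molecules. The two sides of the step are separated by a reaction energy of -32.4 kcal/mol at B3LYP-D3(BJ)/def2-SVP in the gas phase, in electronic energy, between the separate, relaxed molecules of the two sides.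

The next level keeps the name of the geometry's functional and changes the basis set. Here the step has a 12.1 kcal/mol barrier at B3LYP-D3(BJ)/6-31G(d)//B3LYP-D3(BJ)/def2-SVP in the gas phase, in electronic energy, above the separated molecules. Its two sides are separated by a reaction energy of -34.0 kcal/mol at B3LYP-D3(BJ)/6-31G(d)//B3LYP-D3(BJ)/def2-SVP in the gas phase, in electronic energy, between the separate, relaxed molecules of the two sides. As for the shift, from B3LYP-D3(BJ)/def2-SVP to B3LYP-D3(BJ)/6-31G(d)//B3LYP-D3(BJ)/def2-SVP the barrier, counted from the separated molecules, falls by 1.5 kcal/mol; both barriers are in electronic energy in the gas phase.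

The following two levels share another functional, and the first of them uses the basis set just met. That level yields an 18.3 kcal/mol barrier at M06-2X/6-31G(d)//B3LYP-D3(BJ)/def2-SVP in the gas phase, in electronic energy, above the separated molecules. Its value for the whole step is a reaction energy of -39.5 kcal/mol at M06-2X/6-31G(d)//B3LYP-D3(BJ)/def2-SVP in the gas phase, in electronic energy, between the separate, relaxed molecules of the two sides. The shift is plain from the pair: from B3LYP-D3(BJ)/def2-SVP to M06-2X/6-31G(d)//B3LYP-D3(BJ)/def2-SVP the barrier, counted from the separated molecules, rises by 4.7 kcal/mol; both barriers are in electronic energy in the gas phase.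

What happens when this functional is kept and the basis set is changed? The second level of the pair yields a 20.2 kcal/mol barrier at M06-2X/6-311+G(d,p)//B3LYP-D3(BJ)/def2-SVP in the gas phase, in electronic energy, above the separated molecules. For the whole step it has a reaction energy of -35.5 kcal/mol at M06-2X/6-311+G(d,p)//B3LYP-D3(BJ)/def2-SVP in the gas phase, in electronic energy, between the separate, relaxed molecules of the two sides. Measured against the geometry's own level, from B3LYP-D3(BJ)/def2-SVP to M06-2X/6-311+G(d,p)//B3LYP-D3(BJ)/def2-SVP the barrier, counted from the separated molecules, rises by 6.6 kcal/mol; both barriers are in electronic energy in the gas phase.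

One level remains, and its functional and its basis set both differ from all those above. It assigns the saddle point a 22.9 kcal/mol barrier at ωB97X-D/def2-TZVP//B3LYP-D3(BJ)/def2-SVP in the gas phase, in electronic energy, above the separated molecules. The whole step comes out with a reaction energy of -31.6 kcal/mol at ωB97X-D/def2-TZVP//B3LYP-D3(BJ)/def2-SVP in the gas phase, in electronic energy, between the separate, relaxed molecules of the two sides. For this last level, from B3LYP-D3(BJ)/def2-SVP to ωB97X-D/def2-TZVP//B3LYP-D3(BJ)/def2-SVP the barrier, counted from the separated molecules, rises by 9.3 kcal/mol; both barriers are in electronic energy in the gas phase.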